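Are the two new ring bonds of this step equally long at the transition state?

The step as drawn: `c1cc(cc(OC(Nc2ccccc2)=O)c1)CCC1CCN(CC1)C[C:1]#[CH:4].c1c(ccc([N:7]=[N+:9]=[N-:5])c1)OC>>c1cc(ccc1-[n:7]1[c:1]([cH:4][n:5][n:9]1)CN1CCC(CC1)CCc1cccc(OC(=O)Nc2ccccc2)c1)OC`

As drawn, the step is a cycloaddition of an azide to a terminal alkyne that gives the 1,5-triazole.

The substrate is `O=C(Nc1ccccc1)Oc1cccc(c1)CCC1CCN(CC#C)CC1` and the anisyl azide is `N(c1ccc(OC)cc1)=[N+]=[N-]`.

In the substrate, C1 and C4 are the two carbons of the triple bond. C4 carries only its hydrogen, while C1 carries a methylene group joined to the ring nitrogen of a piperidine. The phenyl carbamate stands at the other end of the substrate, linked to the piperidine through a two-carbon chain, and neither new bond touches it. In the anisyl azide, N7 bears the methoxyphenyl ring, N9 is the middle nitrogen with the positive formal charge, and N5 is the terminal nitrogen with the negative one.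

Two bonds form. C4-N5 joins the two unsubstituted ends, and C1-N7 joins the two substituted ones. Does this difference between the two pairs of atoms show in the distances at the transition state? Behind energies and coordinates stands OrbMol v2 (a neural network potential). The potential approximates ωB97M-V with def2-TZVPD. A small network taught on like steps at the potential's target DFT level corrected geometries and energies alike.

C4-N5 at the saddle, 2.13 Å, and C1-N7, 2.15 Å, are about the same. The product has a C4-N5 length of 1.36 Å at the path's end and a C1-N7 distance of 1.36 Å at the product end of the path.

How much bonding do those two distances carry at the transition state? For this question, Wiberg bond orders and charges stem from GFN2-xTB. The transition state has C4-N5 with a bond order of 0.28 at the saddle and C1-N7 with a bond order of 0.23.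

What about the bonds inside the two partners? Within them, the transition state has C4-C1 with a bond order of 2.59, N7-N9 with a bond order of 1.45 and N9-N5 with a bond order of 2.06.

Which partner gives electrons to the other? The substrate has given up electron density at the saddle point, and the anisyl azide has taken up electron density at the transition state.

How high is the step? For the energies, gas-phase electronic energy is meant, counted from the complex of both partners. This step has an activation barrier of 26.7 kcal/mol. The start is one located arrangement of the partners, in one conformer, which need not be the lowest.

And where does the step finish? The calculation puts it at a -65.5 kcal/mol reaction energy, between the path's two minima.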